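The forecaster thought first of a cyano group walking from carbon to oxygen. The starting material is `N#[C:2][CH2:7][C:1](=O)[O:9]O`, a peroxy acid whose methylene C7 carries the cyano carbon C2 on one side and the carbonyl carbon C1 on the other; C1 in turn holds the peroxy oxygen O9. The products are `O=[C:1]=[CH2:7]` and `N#[C:2][O:9]O`. Read off the drawings, O9-C2 forms, C7-C2 breaks, C1-O9 breaks, and C7-C1 rises to a double bond. The four atoms C7, C1, O9 and C2 make up the ring of reacting atoms.

The forecaster reasoned that a shift through so small a ring would have poor orbital overlap. It reasoned that the cyano carbon would have to bond to O9 while still partly tied to C7. In the forecaster's view nothing in the molecule would help the shift along. The forecaster judged the cyano group a poor migrating group toward oxygen, and it thought the bond from that carbon to C7 a strong one. The weak oxygen-oxygen bond next door was expected to play no part. On all this a high barrier was expected. The forecaster argued that the products, a reactive cumulene and a peroxide with a demanding substituent, should lie well above the starting material. The forecaster inferred that the transition state should then be late. The forecaster pictured C7-C2 as strongly stretched there, and it expected O9-C2 to be already fairly advanced yet still long.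

Now to the optimised saddle point, beginning with the new bond to oxygen. The geometry has O9-C2 at 1.52 Å at the transition state, against O9-C2 at 1.29 Å at the product end of the path. For this distance, the blind forecast of 1.95 Å for O9-C2 at the transition state came out 0.43 Å too long. The bond that ties the cyano carbon to the methylene starts as C7-C2 at 1.46 Å at the reactant end of the path and appears in the saddle-point structure as C7-C2 at 1.57 Å at the transition state. The forecast of 2.05 Å for C7-C2 came out 0.48 Å too long. The third bond of the ring is the one from the carbonyl carbon to the peroxy oxygen: the calculation has C1-O9 at 1.37 Å at the reactant end of the path and C1-O9 at 2.15 Å at the transition state.

Lengths tell where the atoms stand; bond orders tell how much bonding is left between them. A word on definitions: the bond orders are of Wiberg's kind, in the IAO basis and the charges are IAO charges, at B3LYP-D3(BJ)/def2-SVP. Going round the ring, C1-O9 has made 79% of its change in bond order at the transition state, and O9-C2 has made 61% of its change in bond order. For the carbon-carbon bond, C7-C2 has made 23% of its change in bond order. As a comparison of the two breaking bonds, the bond order of C1-O9 at the transition state, 0.22, is smaller than that of C7-C2, 0.81. The remaining ring bond appears as C7-C1 with a bond order of 1.14 at the transition state. Over the set, on average the three forming and breaking bonds stand at 54% of their change in bond order. As to where the saddle point lies along the way, the blind forecast that the transition state would be late does not hold: the transition state is central.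

What remains is the cost. For the energies, barriers are counted from the minimum at the reactant end of the path; unless something else is named they are given in electronic energy, in the gas phase, at ωB97M-V/def2-TZVP//B3LYP-D3(BJ)/def2-SVP. The two ends of the path are separated by a reaction energy of 50.7 kcal/mol in electronic energy between the minima at the two ends of the path at ωB97M-V/def2-TZVP//B3LYP-D3(BJ)/def2-SVP in the gas phase. The other two functionals can be heard before the reference one: the computed climb is a barrier of 78.6 kcal/mol in electronic energy above the minimum at the reactant end of the path at B3LYP-D3(BJ)/def2-SVP in the gas phase. A second functional returns a barrier of 81.4 kcal/mol in electronic energy above the minimum at the reactant end of the path at M06-2X/def2-TZVP//B3LYP-D3(BJ)/def2-SVP in the gas phase. The reference value is a barrier of 79.5 kcal/mol in electronic energy above the minimum at the reactant end of the path at ωB97M-V/def2-TZVP//B3LYP-D3(BJ)/def2-SVP in the gas phase. Against that number, the blind forecast of 58.0 kcal/mol for the barrier in electronic energy above the minimum at the reactant end of the path at ωB97M-V/def2-TZVP//B3LYP-D3(BJ)/def2-SVP in the gas phase came out 21.5 kcal/mol too low.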